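Which bonds have to be made and which broken, by atom label, in the step `C[c:2]1[n:9][n:8][cH:1][n:11][n:3]1.O=[N+]([O-])[CH:7]=[CH2:10]>>C[C@:2]12[N:9]=[N:8][C@H:1]([N:11]=[N:3]1)[CH2:10][C@@H:7]2[N+](=O)[O-]`?

The step drawn here, read from left to right, is a Diels-Alder reaction of an azine with an alkene.

The two bonds to be made are C2-C7 and C1-C10, and no bond breaks. The azine is a methyltetrazine, a six-membered ring that runs C2, N9, N8, C1, N11, N3, with a methyl group on C2 and a hydrogen on C1. The alkene is nitroethene, with the nitro group and a hydrogen on C7 and two hydrogens on C10. The product is one bicyclic molecule: C2 and C1 are its bridgeheads, linked by three two-atom bridges, N9-N8, N3-N11 and C7-C10. The new bond C2-C7 links the carbon with the methyl group to the carbon with the nitro group, and the new bond C1-C10 links the carbon with the hydrogen to the methylene end. C7-C10 drops to a single bond. N3-N11 rises to a double bond, and N9-N8 rises to a double bond. C2-N3, C2-N9, N8-C1 and N11-C1 each drop to a single bond. C1, C2 and C7 are drawn as stereocentres.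

A reaction energy is the difference between the separate, relaxed molecules of the two sides; electronic energies in the gas phase are used throughout; the two levels differ in how the energy is computed, not in the structures: the geometries are those of B3LYP-D3(BJ)/def2-SVP.

This step's reaction energy is -21.1 kcal/mol at B3LYP-D3(BJ)/def2-SVP and -15.2 kcal/mol at B3LYP-D3(BJ)/def2-TZVP: a shift of +5.9 kcal/mol.

Over 586 counted steps of this class, the shift has its median at +6.0 kcal/mol; +5.1 kcal/mol to +7.5 kcal/mol holds eight of ten; this step, one of those counted, lies inside that span.

With a further step of this class in hand, the reaction energy at B3LYP-D3(BJ)/def2-TZVP is estimated as the one at B3LYP-D3(BJ)/def2-SVP plus 6.0 kcal/mol, allowing 1.5 kcal/mol, as far as that span reaches from the median; that margin is on the change of level alone.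

Worked on this step, -21.1 kcal/mol plus 6.0 kcal/mol makes -15.1 kcal/mol, where B3LYP-D3(BJ)/def2-TZVP gives -15.2 kcal/mol, a gap of 0.1 kcal/mol, inside the margin. B3LYP-D3(BJ)/def2-TZVP puts this step's reaction energy too high: on the same geometries ωB97M-V/def2-TZVP gives -23.8 kcal/mol.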